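Reacting ends before anything else. In `CC(=O)[C:3]#[N+:9][S-:8]` the acetyl group sits on C3, the carbon end of the chain C3, N9, S8, with the formal positive charge on N9 and the formal negative charge on S8. S8 carries nothing beyond N9. In `C/[N:7]=[CH:4]/CC(F)F` N7 carries a methyl group, and C4 carries one hydrogen and a methylene group joined to a carbon with two fluorines.

The step as drawn: `CC(=O)[C:3]#[N+:9][S-:8].C/[N:7]=[CH:4]/CC(F)F>>CC(=O)[C:3]1=[N:9][S:8][N:7](C)[C@H:4]1CC(F)F`.

Reading the two sides against each other, C3-C4 and S8-N7 are the two new bonds. C4-N7 drops to a single bond. C3-N9 is drawn triple on the left and double on the right. The atoms C3, N9, S8, N7 and C4 make up the five-membered ring of the drawn product, which carries no formal charges. The acetyl group stays on C3, the methyl group on N7 and the fluorinated side chain on C4.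

The step drawn here, read from left to right, is a 1,3-dipolar cycloaddition of a nitrile sulfide to an imine. This way round is computed here as a rival to the other one; whether partners of these two kinds take it in an experiment is not said here.

The saddle point and the minima on both sides were optimised at B3LYP-D3(BJ)/def2-SVP, and each other level here is a single point on those geometries. So, for this one saddle point: what does going to another level do to the barrier? How high is the barrier at each level? And what reaction energy does each level give? What follows is electronic energy at B3LYP-D3(BJ)/def2-SVP in the gas phase wherever nothing else is named, with each barrier counted from the separated molecules.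

One of the other levels keeps the basis set of the geometry's level and changes the functional; the other changes both. Taking the level with the shared basis set, set against B3LYP-D3(BJ)/def2-SVP, PBE0-D3(BJ)/def2-SVP//B3LYP-D3(BJ)/def2-SVP moves the barrier, counted from the separated molecules, by 0.4 kcal/mol, which counts as about the same, both in electronic energy in the gas phase. Next, set against B3LYP-D3(BJ)/def2-SVP, ωB97X-D/def2-TZVP//B3LYP-D3(BJ)/def2-SVP raises the barrier, counted from the separated molecules, by 9.5 kcal/mol, both in electronic energy in the gas phase.

Now the heights themselves, with the geometry's own level in front and the other two in the order just used. On the geometries optimised at B3LYP-D3(BJ)/def2-SVP, the saddle point's and those of the minima on both sides, the barrier in electronic energy above the separated molecules in the gas phase comes to 5.4 kcal/mol at B3LYP-D3(BJ)/def2-SVP, 5.0 kcal/mol at PBE0-D3(BJ)/def2-SVP and 14.9 kcal/mol at ωB97X-D/def2-TZVP.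

The last question concerns the two ends of the drawn step, `CC(=O)C1=NSN(C)[C@H]1CC(F)F` against the two starting molecules. The geometry's own level has a -35.8 kcal/mol reaction energy in electronic energy between the separate, relaxed molecules of the two sides at B3LYP-D3(BJ)/def2-SVP in the gas phase. The level with the shared basis set comes to a -44.3 kcal/mol reaction energy in electronic energy between the separate, relaxed molecules of the two sides at PBE0-D3(BJ)/def2-SVP//B3LYP-D3(BJ)/def2-SVP in the gas phase. The remaining level has a -40.2 kcal/mol reaction energy in electronic energy between the separate, relaxed molecules of the two sides at ωB97X-D/def2-TZVP//B3LYP-D3(BJ)/def2-SVP in the gas phase.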